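Two bonds have to be made in `C[N-:2][N+:7]#[C:4]C(F)(F)F.FC(F)(F)[C:1]#[CH:6]>>C[n:2]1[n:7][c:4](C(F)(F)F)[c:1](C(F)(F)F)[cH:6]1`, C4-C1 and N2-C6, and every bond of the two reactants stays between its atoms.

The step drawn here, read from left to right, is a 1,3-dipolar cycloaddition of a nitrile imine to an alkyne.

What does the nitrile imine `C[N-:2][N+:7]#[C:4]C(F)(F)F` carry at its atoms? Its chain runs from a methyl group on N2 through N7 to C4. N2 bears a formal negative charge and is singly bonded to N7, which bears a formal positive charge. N7 is triply bonded to C4, and C4 carries a trifluoromethyl group. The reacting ends of this molecule are N2 and C4, with N7 between them.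

What does the alkyne `[CH:6]#[C:1]C(F)(F)F` offer? It is a terminal alkyne with a triple bond between C1 and C6. C1 carries a second trifluoromethyl group and C6 carries a hydrogen atom.

Which end meets which? As drawn, C4 bonds to C1, the alkyne carbon with the trifluoromethyl group, and N2 bonds to C6, the alkyne carbon with the hydrogen atom. The two carbons that bear trifluoromethyl groups thus end up as neighbours, and the nitrogen with the methyl group ends up next to the carbon with the hydrogen atom.

What is new in the product `C[n:2]1[cH:6][c:1](C(F)(F)F)[c:4](C(F)(F)F)[n:7]1`? It has a ring of five atoms, a pyrazole, closed through N2, N7, C4, C1 and C6, and it has no formal charges. C4-N7 and C1-C6, drawn triple in the reactants, are ring bonds here. N2 now bears its methyl group and two ring bonds, and N7 bears ring bonds alone.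

Barriers from the complex of the two partners, in electronic energy, in the gas phase, on geometries optimised at B3LYP-D3(BJ)/def2-SVP. Counted from the separated molecules this step's barrier at B3LYP-D3(BJ)/def2-SVP is 0.6 kcal/mol: the two first bind to a complex 5.1 kcal/mol below them, and it is from that complex that the climb to the saddle point starts; so the barriers here count from it. The depth of the complex is no sharp number here: in a double-zeta basis close partners borrow each other's basis functions, and that lowers both the complex and the transition state by a few kcal/mol against the separated molecules.

Between B3LYP-D3(BJ)/def2-SVP and B3LYP-D3(BJ)/def2-TZVP this step's barrier moves by +1.5 kcal/mol: from 5.7 kcal/mol to 7.2 kcal/mol. The 153 steps of its class computed alike show +0.8 kcal/mol in the median for that change, eight of ten between 0.0 kcal/mol and +1.3 kcal/mol: this step lies over the upper end of that span. A next step of this class computed alike: its barrier at B3LYP-D3(BJ)/def2-SVP plus the class's median, give or take 0.8 kcal/mol, is what to expect at B3LYP-D3(BJ)/def2-TZVP: it held in eight of ten or more of these steps. On this step itself 5.7 kcal/mol with the median added gives 6.5 kcal/mol, 0.7 kcal/mol from the 7.2 kcal/mol at B3LYP-D3(BJ)/def2-TZVP: within that allowance; the allowance is the longer of the span's two sides, so a step beyond the span's nearer end can still lie within the allowance; taken as it is, the barrier at B3LYP-D3(BJ)/def2-SVP misses that at B3LYP-D3(BJ)/def2-TZVP by 1.5 kcal/mol; this step is one of the 153 steps counted.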